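The bonds to be made and broken carry their atom labels in the drawing: `C[S@@:6](=[N:9]C(=O)c1ccco1)[C:4](C)(C)[CH3:5]>>C[S:6][NH:9]C(=O)c1ccco1.C[C:4](C)=[CH2:5]`. As drawn, from left to right, this step is a syn elimination of a sulfilimine over five centres, the nitrogen taking the beta hydrogen, giving an alkene and a sulfenamide. H5-N9 has to form, and H5-C5 and C4-S6 have to break. The reactant is a single neutral molecule. Its sulfur, S6, carries three groups: a methyl group, a tert-butyl group bonded through its quaternary carbon C4, and N9 through a drawn double bond. The drawing also marks S6 as a stereocentre. Beside S6, N9 bears an acyl group, whose carbonyl carbon is joined to a furan ring at the position next to the ring oxygen. C4 bears S6, C5 and two further methyl groups. C5 is one of the three methyl carbons of the tert-butyl group, and it is the one that holds H5. The chain from C5 through C4 and S6 to N9 is unbroken in the reactant. The step gives two molecules. One is the alkene, in which C5-C4 rises to a double bond and C5 is a methylene end. The other is the sulfenamide, in which S6 has a single bond to N9 and N9 now bears the former H5.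

Harmonic frequencies, geometries and energies all come from B3LYP-D3(BJ)/def2-SVP; an ideal gas, 1 atm, 298.15 K; both barriers are heights above the reactant at its lowest located minimum; throughout this class one molecule passes through the saddle point. To reach a free energy of activation the electronic barrier is corrected for zero-point energy, for thermal enthalpy and, through minus the temperature times its change, for entropy. A correction of -3.7 kcal/mol leads from this step's barrier of 19.7 kcal/mol in electronic energy to 16.0 kcal/mol in free energy. A lone molecule gives up neither its translation nor much of its rotation on the way up, so the entropy term stays small: -0.1 kcal/mol. The corrections of 95 counted steps of the class have a median of -3.6 kcal/mol; four fifths lie from -4.2 kcal/mol to -3.1 kcal/mol; the step told here lies inside that range. The class's lesson for a further step: electronic barrier less 3.6 kcal/mol for the barrier in free energy; a margin of 0.6 kcal/mol covered at least four in five counted steps. Applied here the rule yields 16.1 kcal/mol, the calculation 16.0 kcal/mol; that leaves 0.1 kcal/mol, which is inside the margin. With the geometries unchanged, a better level, ωB97M-V/def2-TZVP, gives this step an electronic barrier of 32.1 kcal/mol.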